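Methyl groups and a cyclopropyl group stand on or next to the reacting atoms of this step: `C[C:4]#[N+:6][C-:9](C1CC1)[C:2](C)=[O:3]>>C[c:4]1[n:6][c:9](C2CC2)[c:2](C)[o:3]1`. As drawn, from left to right, this step is a ring closure of a C-acyl nitrile ylide to an oxazole. On the left stands the ylide `C[C:4]#[N+:6][C-:9]([C:2](C)=[O:3])C1CC1`. C4 carries a methyl group and is drawn with a triple bond to N6, which bears a formal positive charge. C9, bonded to N6, bears a formal negative charge, a cyclopropyl group and an acetyl group. C2 is the carbonyl carbon of that acetyl group, with a methyl group of its own and a double bond to O3. On the right stands the oxazole `C[c:4]1[n:6][c:9](C2CC2)[c:2](C)[o:3]1`, a five-membered ring of one oxygen, one nitrogen and three carbons, with no formal charge. In this ring C4 lies between O3 and N6, and C2 lies between O3 and C9. The new bond is C4-O3, which closes the ring. No connection between two atoms is lost in the drawing. C4-N6, triple in the ylide, is drawn double in the oxazole. C2-O3 drops to a single bond, and C9-C2 rises to a double bond. Electronic energies in the gas phase are used throughout; the geometries come from B3LYP-D3(BJ)/def2-SVP and stay the same at both levels; a reaction energy is the difference between the reactant and the product, each at its lowest located minimum. At B3LYP-D3(BJ)/def2-SVP this step's reaction energy is -43.2 kcal/mol; at ωB97M-V/def2-TZVP it is -51.8 kcal/mol, a shift of -8.6 kcal/mol. In this class, with 54 steps counted, the median shift is -7.9 kcal/mol, with eight of ten between -8.7 kcal/mol and -6.6 kcal/mol; this step, one of those counted, lies inside that span. Given a further step of the class, take 7.9 kcal/mol off its reaction energy at B3LYP-D3(BJ)/def2-SVP to estimate the one at ωB97M-V/def2-TZVP; 1.3 kcal/mol is the margin, that span's farthest reach from its median; the margin is on the shift between the two levels alone, not on how accurate either level is. On this step: -43.2 kcal/mol less 7.9 kcal/mol gives -51.1 kcal/mol; at ωB97M-V/def2-TZVP the calculation gives -51.8 kcal/mol, a gap of 0.7 kcal/mol, inside the margin; taken over unchanged, the value at B3LYP-D3(BJ)/def2-SVP would lie 8.6 kcal/mol from the one at ωB97M-V/def2-TZVP.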